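Student: When this sulfur ring opens, how high is the climb, and where on the path does the saddle point lie?

Tutor: Start with the drawing, `CCC(=O)[C:7]1=[CH:4][S:3][C:2](C)(C)[CH:9]=[CH:1]1>>CCC(=O)/[C:7]([CH:4]=[S:3])=[CH:1]/[CH:9]=[C:2](C)C`. The ring has six atoms, one of them sulfur. C2 is the saturated ring carbon: it carries two methyl groups and is bonded to S3 and C9. On the other side of S3 stands C4, a ring carbon with one hydrogen, double-bonded to C7. C7 carries the propanoyl group and is bonded to C1 as well, and C1 is double-bonded to C9. The one bond drawn to break is S3-C2. Reading across the arrow, S3-C4 rises to a double bond, C2-C9 rises to a double bond and C1-C7 rises to a double bond, while C9-C1 drops to a single bond and C7-C4 drops to a single bond.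

As drawn, from left to right, this step is a six-electron ring opening of a 2H-thiopyran, in which the bond from sulfur to the saturated ring carbon breaks, to an open-chain thiocarbonyl compound with a cis middle double bond.

Now the expectations. From these structures the forecaster reasoned that the opening would be one concerted event, with a single transition state and no intermediate. It reasoned that the open thiocarbonyl compound should lie above the ring in energy, or at best level with it, because its carbon-sulfur double bond would be a weak pi bond. It expected the transition state to resemble the open side; the forecaster concluded that the transition state would be late. The forecaster expected a somewhat harder opening than in oxygen analogues, because the new pi bond should return less stabilization.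

Before we walk the path, unless something else is named, an energy here is an electronic energy at B3LYP-D3(BJ)/def2-SVP in the gas phase and a barrier is counted from the minimum at the reactant end of the path. Likewise, the bond orders are of Wiberg's kind, in the IAO basis and the charges are IAO charges.

Now watch S3-C2: the point at 3% of the stretch of the path in which the bonds change has an electronic energy at B3LYP-D3(BJ)/def2-SVP in the gas phase of 5.3 kcal/mol above the minimum at the reactant end of the path, with 2.02 Å for S3-C2 (bond order 0.88). Stay with S3 and C2: the point at 51% of that stretch has an energy of 21.2 kcal/mol, with 2.51 Å for S3-C2 (bond order 0.48). For the whole step, the computed figure is a reaction energy of 21.1 kcal/mol between the minima at the two ends of the path, in electronic energy at B3LYP-D3(BJ)/def2-SVP in the gas phase.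

Where does the transition state lie? The transition state is reached at 75% of the stretch of the path in which the bonds change. The blind forecast that the transition state would be late holds: judged by how far the bond change has come at the transition state, 81% (under 40% early, over 60% late), the transition state is late; the per cent of the stretch says where it lies on the way, which is another measure.

On the shape of the path, the blind forecast that the path would run in one stage holds: the path has a single stage.

How high is the climb? The calculation gives a 31.0 kcal/mol barrier above the minimum at the reactant end of the path, in electronic energy at ωB97M-V/def2-TZVP//B3LYP-D3(BJ)/def2-SVP in the gas phase, beside a 23.2 kcal/mol barrier above the minimum at the reactant end of the path, in electronic energy at B3LYP-D3(BJ)/def2-SVP in the gas phase. The blind forecast of 28.0 kcal/mol for the barrier in electronic energy above the minimum at the reactant end of the path at B3LYP-D3(BJ)/def2-SVP in the gas phase turned out 4.8 kcal/mol too high.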